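Student: How high is the barrier when `[H]/N=C(/C)C(C)(C)CO` falls apart into `C=C(C)C` and `[H]/N=C(/C)O`, and what does the transition state look like?

Tutor: Let us begin with a forecaster who tried to answer this blind, and with what it had in front of it. It could see the structures, the list of bonds that change, and the method that the calculation was going to use. It could see no energy, no length and no bond order. That is the position you are in when you look at a scheme with no computer at hand, so its reasoning is worth following before we turn to the numbers.

Here is the reaction with its labels: `[H]/N=[C:8](/C)[C:6](C)(C)[CH2:9][OH:2]>>C[C:6](C)=[CH2:9].[H]/N=[C:8](/C)[OH:2]`. In the reactant the imine carbon C8 is bonded to the quaternary carbon C6. C6 carries two methyl groups and the methylene carbon C9, and C9 carries the hydroxyl oxygen O2. On the product side O2 sits on C8, while C6 and C9 are the two ends of an alkene. Reading that off bond by bond: C8-O2 forms, C6-C8 breaks, C9-O2 breaks, and C6-C9 rises to a double bond. The four atoms C8, C6, C9 and O2 close a ring of four at the transition state.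

From that ring the forecaster reasoned toward the barrier. It thought that a cyclic rearrangement of four atoms would be geometrically and orbitally unfavourable. The barrier was therefore expected to be high. Two things were expected to ease it. The forecaster judged C8 to be electrophilic, and it thought that the nitrogen lone pair could support the developing bond to oxygen. The forecaster argued that the two methyl groups on C6 would stabilise the growing double bond. It thought that they would also lend C6 some cationic character, which it expected to help the oxygen leave C9. Against this the forecaster assumed that a strong carbon-carbon bond and a strong carbon-oxygen bond would both have to be given up.

On the position, the forecaster reasoned that the balance of bonds lost and bonds made should leave the step somewhat costly in energy. The forecaster concluded that the transition state would be central. It pictured the migrating oxygen as shared between C8 and C9, and it expected the forming bond to be the shorter of the two.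

Now the calculation, starting with the geometry. The oxygen starts from a C9-O2 distance of 1.41 Å at the reactant end of the path, and the bond that C8 has to give up starts as a C6-C8 distance of 1.55 Å. At the saddle point the optimised structure has a C8-O2 distance of 1.66 Å at the transition state. On this forming bond, the forecast of 1.90 Å for C8-O2 was 0.24 Å too long. For reference, the finished bond in the product shows a C8-O2 distance of 1.36 Å at the product end of the path. The bond that the oxygen is leaving comes out as a C9-O2 distance of 1.86 Å at the transition state. The forecast of 2.00 Å for C9-O2 was 0.14 Å too long, which counts as a hit. The third bond of the ring, the carbon-carbon one, appears as a C6-C8 distance of 1.93 Å.

How high is the climb? A word on conventions: what follows is electronic energy at M06-2X/def2-TZVP on geometries from B3LYP-D3(BJ)/def2-SVP in the gas phase wherever nothing else is named, with each barrier counted from the minimum at the reactant end of the path. Reaching the four-membered ring costs an 80.5 kcal/mol barrier in electronic energy above the minimum at the reactant end of the path at M06-2X/def2-TZVP//B3LYP-D3(BJ)/def2-SVP in the gas phase. Set against that figure, the blind forecast of 55.0 kcal/mol for the barrier in electronic energy above the minimum at the reactant end of the path at M06-2X/def2-TZVP//B3LYP-D3(BJ)/def2-SVP in the gas phase was 25.5 kcal/mol too low. The two ends of the path are separated by a reaction energy in electronic energy between the minima at the two ends of the path at M06-2X/def2-TZVP//B3LYP-D3(BJ)/def2-SVP in the gas phase that comes to 3.3 kcal/mol.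

How far have the bonds come at the top? To read this you need to know that the bond orders are of Wiberg's kind, in the IAO basis and the charges are IAO charges, at B3LYP-D3(BJ)/def2-SVP. For the bond to the imine carbon, C8-O2 has covered 56% of the way to its product bond order at the transition state, and for the bond to the methylene carbon, C9-O2 has covered 54% of the way to its product bond order. For the carbon-carbon bond, C6-C8 has covered 47% of the way to its product bond order. Across the ring, the three forming and breaking bonds have made 53% of their change in bond order on average, and the analysis assigns a synchronicity of 0.95 at the transition state. As to where on the path the saddle point lies, the blind forecast that the transition state would be central holds: the transition state is central.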